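Start with the drawing and with what sits around the reacting atoms: `CC(C)[C:7]([C-:9](C#N)[N+:2](c1ccccc1)=[CH2:5])=[O:8]>>CC(C)[C:7]1=[C:9](C#N)[N:2](c2ccccc2)[CH2:5][O:8]1`. The step drawn here, read from left to right, is a ring closure of an acyl azomethine ylide to a 4-oxazoline.

In the reactant, C5 is a methylene end: it carries two hydrogens and is double-bonded to N2. N2 carries the formal positive charge and a phenyl group. On its other side N2 is bonded to C9, which carries the formal negative charge and a cyano group. C9 is also bonded to C7, the carbonyl carbon, and C7 carries an isopropyl group and is double-bonded to O8. The reacting atoms form an open chain of five, in the sequence C5, N2, C9, C7, O8, with the methylene carbon at one end and the carbonyl oxygen at the other. The two formal charges stand on neighbouring atoms, N2 and C9, and the molecule is neutral overall.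

One bond forms, C5-O8, and it closes a five-membered ring through N2, C9 and C7. In the same step N2-C5 drops to a single bond, C7-O8 drops to a single bond and C9-C7 rises to a double bond. The product carries no formal charge on any atom. O8 now bears two carbons, C5 and C7, and C5 bears O8, N2 and its two hydrogens.

Electronic energies in the gas phase, barriers from the reactant at its lowest located minimum; both levels on geometries from B3LYP-D3(BJ)/def2-SVP. This step's barrier is 8.1 kcal/mol at M06-2X/def2-TZVP and 6.1 kcal/mol at ωB97M-V/def2-TZVP: it moves by -2.0 kcal/mol. Computed alike, 55 steps of its class show a median move of -2.7 kcal/mol; between -2.9 kcal/mol and -2.1 kcal/mol fall eight of ten moves: this step lies over the upper end of that span. To estimate the barrier at ωB97M-V/def2-TZVP of a next step computed alike, take its barrier at M06-2X/def2-TZVP, add the median of the class and keep 0.6 kcal/mol as allowance; eight of ten or more of the counted steps lay inside. With nothing added this step's barriers at M06-2X/def2-TZVP and at ωB97M-V/def2-TZVP lie 2.0 kcal/mol apart; after the median is added the sum, 5.4 kcal/mol, stands 0.7 kcal/mol away, outside the allowance. None of the 55 steps counted is this step.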